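How high is the barrier for this ethyl selenium compound, and which number should I quote?

Start with the drawing: `N#Cc1ccc([Se@@:4]([CH2:9][CH3:2])=[O:5])cc1>>[CH2:2]=[CH2:9].N#Cc1ccc([Se:4][OH:5])cc1`. Se4 carries three groups: the oxygen O5, an aryl ring with a cyano group para to selenium, and an ethyl chain bound through C9. The far carbon of that chain, C2, carries H2. On the right, O5 has picked up H2, and the two carbons have left as ethylene. So the H2-O5 bond forms, while the H2-C2 and C9-Se4 bonds break. C2-C9 rises to a double bond.

The step drawn here, read from left to right, is a selenoxide syn elimination.

From these structures alone, a forecaster can reason toward both energies. The forecaster reasoned that the cyano group would make O5 less basic and less eager to take up the hydrogen. The forecaster argued that the same group would weaken the carbon-selenium bond by polarizing it. The forecaster concluded that these two effects would roughly cancel. It expected a barrier close to that of the parent ethyl aryl compound. The primary hydrogens of the ethyl chain should make the transfer a bit harder. For the overall energy, the forecaster reasoned that a weak selenium-oxygen double bond would give way to a single bond and an oxygen-hydrogen bond. It concluded that the separate products should lie downhill of the reactant in electronic energy.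

Now to the number itself. The level is ωB97M-V/def2-TZVP//B3LYP-D3(BJ)/def2-SVP in the gas phase, the energies are given in electronic energy and a barrier is counted from the reactant at its lowest located minimum, unless something else is named.

Four levels of theory can be set side by side. On the geometries optimised at B3LYP-D3(BJ)/def2-SVP, the saddle point's and those of the minima on both sides, the barrier in electronic energy above the reactant at its lowest located minimum in the gas phase comes to 18.5 kcal/mol at B3LYP-D3(BJ)/def2-SVP, 20.4 kcal/mol at PBE0-D3(BJ)/def2-SVP, 22.9 kcal/mol at PBE0-D3(BJ)/def2-TZVP and 26.2 kcal/mol at ωB97M-V/def2-TZVP.

The blind forecast of 22.0 kcal/mol for the barrier in electronic energy above the reactant at its lowest located minimum at ωB97M-V/def2-TZVP//B3LYP-D3(BJ)/def2-SVP in the gas phase came out 4.2 kcal/mol too low.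

Take the two steps away from the geometry's own level one at a time. Going from B3LYP-D3(BJ)/def2-SVP to PBE0-D3(BJ)/def2-SVP//B3LYP-D3(BJ)/def2-SVP, in electronic energy in the gas phase, raises the barrier, counted from the reactant at its lowest located minimum, by 1.9 kcal/mol. Next, going from B3LYP-D3(BJ)/def2-SVP to PBE0-D3(BJ)/def2-TZVP//B3LYP-D3(BJ)/def2-SVP, in electronic energy in the gas phase, raises the barrier, counted from the reactant at its lowest located minimum, by 4.4 kcal/mol.

Two solvents, each in two continuum models, come last. First, the barrier, counted from the reactant at its lowest located minimum, rises by 2.6 kcal/mol on the way from the gas phase into a conductor-like polarizable continuum model of acetonitrile, at B3LYP-D3(BJ)/def2-SVP, in electronic energy. Next, the barrier, counted from the reactant at its lowest located minimum, rises by 2.5 kcal/mol on the way from the gas phase into the SMD (solvation model based on density) continuum model of acetonitrile, at B3LYP-D3(BJ)/def2-SVP, in electronic energy. Then, the barrier, counted from the reactant at its lowest located minimum, rises by 1.4 kcal/mol on the way from the gas phase into a conductor-like polarizable continuum model of toluene, at B3LYP-D3(BJ)/def2-SVP, in electronic energy. Finally, the barrier, counted from the reactant at its lowest located minimum, rises by 1.1 kcal/mol on the way from the gas phase into the SMD (solvation model based on density) continuum model of toluene, at B3LYP-D3(BJ)/def2-SVP, in electronic energy.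

That leaves the question of where the step leads. The path ends with a -0.9 kcal/mol reaction energy in electronic energy between the minima at the two ends of the path at ωB97M-V/def2-TZVP//B3LYP-D3(BJ)/def2-SVP in the gas phase. Beside it stands a -2.9 kcal/mol reaction energy in electronic energy between the minima at the two ends of the path at B3LYP-D3(BJ)/def2-SVP in the gas phase. The separated products bring a 4.7 kcal/mol reaction energy in electronic energy between the separate, relaxed molecules of the two sides at ωB97M-V/def2-TZVP//B3LYP-D3(BJ)/def2-SVP in the gas phase.

The blind forecast of -4.0 kcal/mol for the reaction energy in electronic energy between the separate, relaxed molecules of the two sides at ωB97M-V/def2-TZVP//B3LYP-D3(BJ)/def2-SVP in the gas phase came out 8.7 kcal/mol too low.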